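`Brc1ccc([C@@H:9]2[CH:5]=[CH:4][S:8]2)cc1>>Brc1ccc(/[CH:9]=[CH:5]/[CH:4]=[S:8])cc1`

`CO[C@@H:9]1[CH:5]=[CH:4][S:8]1>>CO/[CH:9]=[CH:5]/[CH:4]=[S:8]`

The two reactions drawn here belong to one class: read from left to right, each is a four-electron ring opening of a 2H-thiete.

The single change between the two structures is the group on C9: a 4-bromophenyl ring in the 4-bromophenyl member, a methoxy group in the methoxy member. The rest of the drawing is shared. Each reactant is a four-membered ring of one sulfur and three carbons, with one carbon-carbon double bond inside it. Walking round the ring: S8 is bonded to C4, C4 is double-bonded to C5, C5 is bonded to C9, and C9 is bonded to S8. C9 is the saturated ring carbon, carrying one hydrogen and the varied group, and it is a stereocentre as drawn. In both reactions S8-C9 breaks and no bond forms. C5-C9 rises to a double bond, C4-C5 drops to a single bond, and S8-C4 rises to a double bond. So the varied group sits directly on C9, one end of the breaking bond: the methoxy member has its oxygen attached there, the 4-bromophenyl member a ring carbon, with the bromine at the para position of that ring. Both products are open-chain thioaldehydes: S8 double-bonded to C4 at one end, the C5-C9 double bond drawn trans, and the varied group on C9 at the other end.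

Which barrier is the lower is said only for gaps over 1.0 kcal/mol; the level B3LYP-D3(BJ)/def2-SVP and the gas phase apply to every barrier here; both kinds of energy are computed on one set of geometries, optimised at B3LYP-D3(BJ)/def2-SVP, with the harmonic frequencies from there; a barrier means, for both members, the height above the reactant at its lowest located minimum; the free energies are for 298.15 K, each molecule taken as an ideal gas at 1 atm.

In electronic energy one finds a barrier of 14.5 kcal/mol for the 4-bromophenyl member and of 8.4 kcal/mol for the methoxy member: the two lie 6.1 kcal/mol apart, and the methoxy member has the lower barrier.

The barriers in free energy are 13.9 kcal/mol for the 4-bromophenyl member and 7.6 kcal/mol for the methoxy member; the gap is 6.3 kcal/mol, and the lower barrier is the methoxy member's.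

Between electronic energy and free energy the two barriers move by -0.6 kcal/mol (the 4-bromophenyl member) and -0.8 kcal/mol (the methoxy member); the methoxy member's barrier less the 4-bromophenyl member's makes a gap of -6.1 kcal/mol before the change and of -6.3 kcal/mol after, a move of 0.2 kcal/mol.

With 54 pairs of 45 reactions of this class counted, a gap moves by 0.2 kcal/mol in the median where a barrier moves by 0.9 kcal/mol (sizes alone), and by 0.5 kcal/mol or less in eight pairs of ten; of the 37 pairs whose gap is called in electronic energy, the order in free energy is the same in 35, the reverse in none and too close to call in 2; this pair is one of those counted.

As for a further pair of this class, the gap in free energy is usually found within 0.5 kcal/mol of the gap in electronic energy; a single barrier is another matter: its median move, 0.9 kcal/mol, is at least twice the gap's, 0.2 kcal/mol; these numbers are on the change of the kind of energy alone, not on how true the harmonic treatment is.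

For this pair the gap's move is 0.2 kcal/mol: within the 0.5 kcal/mol that covers eight cases of ten; the pair's order holds: the methoxy member has the lower barrier in electronic energy and in free energy.

How often such an estimate holds was counted on some computed cases of the class; for further cases it may hold less often.

With the geometries unchanged, a better level, ωB97M-V/def2-TZVP, gives electronic barriers of 22.3 kcal/mol for the 4-bromophenyl member and 13.5 kcal/mol for the methoxy member.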